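Notes to self on this step: `CC(=O)C[S:4]C.COC[CH2:8][Br:9]>>COC[CH2:8][S@@+:4](C)CC(C)=O.[Br-:9]`.

The forecaster thought first of S4 as the attacking atom, with C8 as its target and bromide as the group that would leave. As drawn, from left to right, this step is a bimolecular alkylation of a sulfide by an alkyl halide to a sulfonium salt. Partner A is `C[S:4]CC(C)=O`, which bears S4, and partner B is `COC[CH2:8][Br:9]`, which bears C8 and Br9.

Reading the drawing first. S4 in partner A carries a methyl group and a methylene, and that methylene leads on to the ketone carbon. In partner B, C8 is a primary carbon that holds Br9, and its other carbon neighbour is a methylene bearing the methoxy group. S4-C8 forms and C8-Br9 breaks. On the right, S4 has three carbon neighbours and a positive charge, and Br9 stands alone as the bromide anion.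

The forecaster reasoned that the ketone-bearing group would pull electron density from S4. It expected a somewhat weaker nucleophile than a simple sulfide, and with that a barrier a bit higher. The forecaster judged bromide a good leaving group and C8 an open primary carbon. The forecaster assumed that the polar medium would help two neutral molecules on their way to separated charges. The forecaster reasoned that bringing two molecules together would add a cost in free energy. The forecaster concluded that the step should still be slow, and it guessed a barrier on those grounds. For the geometry, C8-Br9 should be clearly stretched at the saddle point, and S4-C8 should be longer than its final bond. The forecaster reasoned that charge separation would build toward a charged pair, and it judged that the transition state would be central.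

Now to the calculation, beginning with the frontier orbitals of the two partners. One pairing has the HOMO of partner A at -6.5 eV at B3LYP-D3(BJ)/ma-def2-SVP (with p functions on hydrogen) and the LUMO of partner B at -0.6 eV at B3LYP-D3(BJ)/ma-def2-SVP (with p functions on hydrogen). The opposite pairing has the HOMO of partner B at -7.4 eV at B3LYP-D3(BJ)/ma-def2-SVP (with p functions on hydrogen) and the LUMO of partner A at -1.2 eV at B3LYP-D3(BJ)/ma-def2-SVP (with p functions on hydrogen). The gap from the HOMO of partner B to the LUMO of partner A at B3LYP-D3(BJ)/ma-def2-SVP (with p functions on hydrogen), 6.2 eV, is larger than the gap from the HOMO of partner A to the LUMO of partner B at B3LYP-D3(BJ)/ma-def2-SVP (with p functions on hydrogen), 5.9 eV.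

Next the saddle point itself. It has a single imaginary frequency of 382i cm-1, and along the path the bonds change in one stage. In that mode, of the stretching of the two forming and breaking bonds in the imaginary mode, S4-C8 makes up 54%.

The forming bond comes first in these notes. Its end value is S4-C8 at 1.83 Å at the product end of the path, and the optimised saddle point has S4-C8 at 2.51 Å at the transition state. The forecast of 2.35 Å for S4-C8 was 0.16 Å too short.

Then the leaving side. Partner B begins with C8-Br9 at 1.98 Å at the reactant end of the path, and the saddle point has C8-Br9 at 2.55 Å at the transition state. The forecast of 2.45 Å for C8-Br9 was 0.10 Å too short, which counts as a hit. The three reacting atoms span an angle S4-C8-Br9 of 163° at the transition state.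

Distances are one measure, and bonding is another. By bond order is meant the Wiberg bond order in the IAO basis, by charge the IAO charge, at B3LYP-D3(BJ)/ma-def2-SVP (with p functions on hydrogen). The saddle point carries S4-C8 with a bond order of 0.37 at the transition state and C8-Br9 with a bond order of 0.45. S4-C8 has made 38% of its change in bond order, and C8-Br9 has made 54% of its change in bond order. On average the two forming and breaking bonds stand at 46% of their change in bond order, and the calculation adds a synchronicity of 0.83 at the transition state. The blind forecast that the transition state would be central holds: the transition state is central.

Charges, atom by atom. The sulfur pair is 0.08 e on S4 at the reactant end of the path and 0.29 e on S4 at the transition state. The carbon pair is -0.25 e on C8 at the reactant end of the path and -0.13 e on C8 at the transition state. The bromine pair is -0.13 e on Br9 at the reactant end of the path and -0.64 e on Br9 at the transition state. Counted by molecule, partner A has given up 0.29 e of charge at the transition state, and partner B has taken up 0.29 e of charge at the transition state.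

Energies are what remain. The level is ωB97M-V/def2-TZVP//B3LYP-D3(BJ)/ma-def2-SVP (with p functions on hydrogen) in a conductor-like polarizable continuum model of acetonitrile and the energies are given in free energy (harmonic, 1 atm), unless something else is named; a barrier is counted from the separated molecules; the geometries were optimised in that medium too. For the two sides of the drawn step, the calculation gives a reaction energy of 2.3 kcal/mol in free energy (harmonic, 1 atm) between the separate, relaxed molecules of the two sides at ωB97M-V/def2-TZVP//B3LYP-D3(BJ)/ma-def2-SVP (with p functions on hydrogen) in a conductor-like polarizable continuum model of acetonitrile.

The effect of the surroundings is worth writing down before the barrier itself. Going from the gas phase to a conductor-like polarizable continuum model of dichloromethane at B3LYP-D3(BJ)/ma-def2-SVP (with p functions on hydrogen), both on the geometries optimised in a conductor-like polarizable continuum model of acetonitrile, in electronic energy, lowers the barrier, counted from the separated molecules, by 5.3 kcal/mol. Going from the gas phase to a conductor-like polarizable continuum model of acetonitrile at B3LYP-D3(BJ)/ma-def2-SVP (with p functions on hydrogen), both on the geometries optimised in a conductor-like polarizable continuum model of acetonitrile, in electronic energy, lowers the barrier, counted from the separated molecules, by 6.0 kcal/mol. Going from the gas phase to a conductor-like polarizable continuum model of water at B3LYP-D3(BJ)/ma-def2-SVP (with p functions on hydrogen), both on the geometries optimised in a conductor-like polarizable continuum model of acetonitrile, in electronic energy, lowers the barrier, counted from the separated molecules, by 6.2 kcal/mol.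

Last, the height of the barrier across the functionals. The barrier in free energy (harmonic, 1 atm) above the separated molecules in a conductor-like polarizable continuum model of acetonitrile, always with the saddle point and the minima on both sides as optimised at B3LYP-D3(BJ)/ma-def2-SVP (with p functions on hydrogen), comes to 25.7 kcal/mol at B3LYP-D3(BJ)/ma-def2-SVP (with p functions on hydrogen), 32.9 kcal/mol at M06-2X/def2-TZVP, 29.4 kcal/mol at PBE0-D3(BJ)/def2-TZVP, 33.1 kcal/mol at ωB97X-D/def2-TZVP and 32.4 kcal/mol at ωB97M-V/def2-TZVP. The blind forecast of 24.0 kcal/mol for the barrier in free energy (harmonic, 1 atm) above the separated molecules at ωB97M-V/def2-TZVP//B3LYP-D3(BJ)/ma-def2-SVP (with p functions on hydrogen) in a conductor-like polarizable continuum model of acetonitrile was 8.4 kcal/mol too low.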